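Start with the groups in `CC(C)C[C:8](/[CH:4]=[N:7]/C)=[N+:2]=[N-:1]>>CC(C)C[c:8]1[cH:4][n:7](C)[n:1][n:2]1`: C8 carries an isobutyl group through its methylene end, C4 carries one hydrogen, and N7 carries a methyl group.

The step drawn here, read from left to right, is a ring closure of an alpha-diazoimine to a 1,2,3-triazole.

The reactant is an open chain in which C8, the diazo carbon, is bonded to C4 on one side and to the diazo unit on the other. That unit runs C8, N2, N1, drawn with two double bonds, a formal plus on N2 and a formal minus on N1. C4 and N7 are joined by the imine double bond. N1, the diazo end, and N7, the imine nitrogen, are the two atoms that meet. One new bond forms, N7-N1. The product is a five-membered ring of C8, C4, N7, N1 and N2, and it carries no formal charges. In a drawing of that ring with localised bonds, C4-C8 rises to a double bond, and N7-C4 and C8-N2 each drop to a single bond.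

Barriers are told in electronic energy, at B3LYP-D3(BJ)/def2-SVP; nothing was optimised in a solvent model: the gas-phase geometries are kept, and the energy in such a model is computed on them as they are; each barrier stands above the reactant at its lowest located minimum.

This step's barrier stands at 10.1 kcal/mol in a conductor-like polarizable continuum model of acetonitrile and at 9.6 kcal/mol in the SMD (solvation model based on density) continuum model of acetonitrile: a change of -0.5 kcal/mol.

Looking at all 92 counted steps of this class, the barrier shifts by a median of -0.6 kcal/mol, in eight of ten steps by -0.7 kcal/mol to -0.4 kcal/mol; this step, itself counted, lies within that span.

Should a further step of the class come up, take 0.6 kcal/mol off the value in the conductor-like model of acetonitrile, and the result estimates that step's barrier in the SMD model of acetonitrile, the margin being 0.2 kcal/mol, the span's greatest distance from the median; no error of a continuum model is in that margin, only the spread of the shift.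

Carried out on this step, the rule gives 10.1 kcal/mol less 0.6 kcal/mol, that is 9.5 kcal/mol; the barrier computed in the SMD model of acetonitrile is 9.6 kcal/mol, a distance of 0.1 kcal/mol, inside the margin; had nothing been taken off, 0.5 kcal/mol would lie between the two.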